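`CCC(=O)c1cccc([C:3]#[N+:4][S-:6])c1.[CH:5]#[CH:2]`

The benzene ring bonded to C3 carries a propanoyl group in the meta position, and the step is drawn as `CCC(=O)c1cccc([C:3]#[N+:4][S-:6])c1.[CH:5]#[CH:2]>>CCC(=O)c1cccc(-[c:3]2[n:4][s:6][cH:2][cH:5]2)c1`. The step drawn here, read from left to right, is a 1,3-dipolar cycloaddition of a nitrile sulfide to an alkyne. The nitrile sulfide is `CCC(=O)c1cccc([C:3]#[N+:4][S-:6])c1`. Its carbon C3 bears the aryl ring as its single substituent and is triply bonded to N4. N4 carries a formal positive charge and is bonded to the terminal atom S6, which carries a formal negative charge. The carbonyl carbon of the propanoyl group is attached to the benzene ring on one side and to an ethyl chain on the other. The partner `[CH:5]#[CH:2]` is ethyne, in which C5 and C2 are triply bonded to each other and each bear one hydrogen. Two bonds form: C3-C5 joins the aryl-bearing carbon to one ethyne carbon, and S6-C2 joins the sulfur to the other ethyne carbon. C3-N4 is a triple bond in the nitrile sulfide and a double bond in the Kekulé form of the product. C5-C2 is a triple bond in ethyne and a double bond in that same form. The product `CCC(=O)c1cccc(-[c:3]2[cH:5][cH:2][s:6][n:4]2)c1` is an isothiazole, a five-membered ring that runs through C3, N4, S6, C2 and C5 and back to C3, and it carries no formal charges. As its zero a barrier has the separated molecules; the level is B3LYP-D3(BJ)/def2-SVP throughout, and the kind of energy is electronic; nothing was optimised in a solvent model: the gas-phase geometries are kept, and the energy in such a model is computed on them as they are. For this step a barrier of 7.6 kcal/mol in the gas phase stands beside one of 10.0 kcal/mol in a conductor-like polarizable continuum model of acetonitrile; the shift with the change of medium is +2.4 kcal/mol. In the class as counted, 413 steps, eight of ten shifts lie from +1.9 kcal/mol to +3.8 kcal/mol, around a median of +2.5 kcal/mol; this step, itself counted, lies within that span. For a further step that belongs to this class, the barrier in the conductor-like model of acetonitrile is estimated as the one in the gas phase plus 2.5 kcal/mol, in most cases within 1.3 kcal/mol (so far does the span reach from its median); the margin speaks of the shift alone and leaves open whether the continuum model is right; with 1.3 kcal/mol of margin on 2.5 kcal/mol, eight cases of ten share the sign of the shift, while its size runs from +1.9 kcal/mol to +3.8 kcal/mol. Taking this step as the case, 7.6 kcal/mol plus 2.5 kcal/mol is 10.1 kcal/mol, and the calculation in the conductor-like model of acetonitrile has 10.0 kcal/mol, so that 0.1 kcal/mol lies between the two, inside the margin; with nothing added the gap would be 2.4 kcal/mol.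

How often such an estimate holds was counted on some computed cases of the class; for further cases it may hold less often.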